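The bonds to be made and broken in `C[C:6](C)([O:2]O)[C:7](O)=[O:8]>>C[C:6]1(C)[O:8][C:7]1(O)[O:2]O` stand at four atoms: C7-O2 forms, C6-O8 forms, C6-O2 breaks and C7-O8 drops to a single bond. Two carbon-oxygen bonds form, a carbon-oxygen bond breaks and a carbon-oxygen double bond becomes a single bond: this pattern the step shares with the other members of its class, steps that start from one molecule, all from two public data sets, all recomputed alike. The class takes in which changing bonds share an atom and leaves out all else in a structure; in size the members go up to 10 non-hydrogen atoms.

The reactant is a neutral, open-chain carboxylic acid of four carbons. C7 is the carboxyl carbon; it bears a hydroxyl group and the doubly bonded O8, and its remaining bond goes to C6. C6 carries two methyl groups and a hydroperoxy group, attached through O2, whose outer oxygen bears a hydrogen. C6 and C7 are neighbours, and the reacting atoms are this pair of carbons and one oxygen on each of them: O2 on C6, O8 on C7. Neither carbon bears a hydrogen. The product, also neutral, holds a three-membered ring of C6, O8 and C7, an epoxide with O8 as its ring oxygen. C6 bears the two methyl groups beside its ring bonds, and C7 bears the hydroxyl group and the hydroperoxy group, now attached to it through O2, which puts three oxygens on C7.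

The geometries come from B3LYP-D3(BJ)/def2-SVP; the barriers, electronic energies in the gas phase, count from the minimum at the reactant end of the path. Between M06-2X/def2-TZVP and ωB97M-V/def2-TZVP this step's barrier moves by -2.7 kcal/mol: from 71.0 kcal/mol to 68.3 kcal/mol. For that change the class's median is -3.0 kcal/mol over 72 steps computed alike; eight of ten lie between -3.9 kcal/mol and -2.4 kcal/mol; this step lies inside that span. For a next step computed alike expect the barrier at ωB97M-V/def2-TZVP within 0.9 kcal/mol of its barrier at M06-2X/def2-TZVP plus the class's median: the sum lay that near in eight of ten or more of the steps counted. If nothing is added, this step's barrier at M06-2X/def2-TZVP is 2.7 kcal/mol off the one at ωB97M-V/def2-TZVP; adding the median gives 68.0 kcal/mol and leaves 0.3 kcal/mol: within the allowance. This step belongs to the 72 steps counted.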